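Start with the bonds: which ones have to be made, and which have to change, in `COC(=O)[N-:5][N+:6](C)=[CH2:8].C[Se][CH:7]=[CH2:9]>>COC(=O)[N:5]1[N:6](C)[CH2:8][CH2:9][C@@H:7]1[Se]C`? As drawn, from left to right, this step is a 1,3-dipolar cycloaddition of an azomethine imine to an alkene. Two bonds form, C8-C9 and N5-C7. Alongside them, C8-N6 drops to a single bond, and C9-C7 drops to a single bond.

Now take the partners in turn. What is `[CH2:8]=[N+:6](C)[N-:5]C(=O)OC`? Look at its chain of three atoms: N5, N6 and C8. N5 carries a formal negative charge and bears the ester group, a methoxycarbonyl group attached through its carbonyl carbon. N6 carries a formal positive charge, bears one methyl group and is double-bonded to C8. C8 is a methylene end, with two hydrogens and nothing else on it.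

And `[CH2:9]=[CH:7][Se]C`? It is an alkene of two carbons with a methylselanyl group. You find the selenium on C7, which also has one hydrogen, and the selenium's other bond goes to a methyl group. C9 is the methylene end of the double bond.

Where does each end of the chain go? Read the labels: the methylene end C8 meets the methylene end C9, and the anionic nitrogen N5 meets C7, the carbon that bears selenium.

What do you get in `COC(=O)[N:5]1[C@@H:7]([Se]C)[CH2:9][CH2:8][N:6]1C`? You get a saturated ring of five atoms, N5, N6, C8, C9 and C7, with both formal charges gone. N5 keeps its ester group, N6 keeps its methyl group, and C7 is now a stereocentre holding selenium, hydrogen, N5 and C9.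

Counted from the complex of the two partners: electronic energies, gas phase, geometries from B3LYP-D3(BJ)/def2-SVP throughout. This step's numbers are for its exo transition state. The two molecules first bind to a complex that lies 8.7 kcal/mol below them at B3LYP-D3(BJ)/def2-SVP; from the separated molecules the saddle point stands at 1.5 kcal/mol: the barriers here count from the complex, where the climb starts. One caution: in a basis of this size each partner borrows the other's basis functions once the two are close, which lowers the complex and the transition state by a few kcal/mol against the separated molecules (basis-set superposition). This step's barrier reads 10.2 kcal/mol at B3LYP-D3(BJ)/def2-SVP and 12.2 kcal/mol at B3LYP-D3(BJ)/def2-TZVP, a move by +2.0 kcal/mol. That move has a median of +2.3 kcal/mol in its class (133 steps computed alike) and runs from +1.6 kcal/mol to +2.9 kcal/mol in eight of ten: this step lies inside that span. Add the class's median to a barrier at B3LYP-D3(BJ)/def2-SVP: in eight of ten or more of these steps the sum lay within 0.7 kcal/mol of the barrier at B3LYP-D3(BJ)/def2-TZVP; on a next step of the class allow for as much. On this step itself 10.2 kcal/mol with the median added gives 12.5 kcal/mol, 0.3 kcal/mol from the 12.2 kcal/mol at B3LYP-D3(BJ)/def2-TZVP: within that allowance; taken as it is, the barrier at B3LYP-D3(BJ)/def2-SVP misses that at B3LYP-D3(BJ)/def2-TZVP by 2.0 kcal/mol; this step is itself among the 133 steps counted.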